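Start with the groups that sit on the reacting atoms, and read them off the reaction as drawn: `C[C:8](C)=[CH2:5].[H]/N=[CH:7]/[O:1]N>>[H]/N=[CH:7]/[C:8](C)(C)[CH2:5][O:1]N`. In this step a carbon-carbon bond forms, a carbon-oxygen bond forms, a carbon-oxygen bond breaks and a carbon-carbon double bond becomes a single bond; the steps of its class, steps that start from two molecules, taken from a public data set and computed anew, all share this pattern of bonds between the same elements. For the class it counts which bonds change and which of them share an atom, nothing else in the molecules; no member has more than 10 non-hydrogen atoms. What does each molecule bring? The alkene `[CH2:5]=[C:8](C)C` has a double bond between C8 and C5: C8 carries two methyl groups, and C5 is a methylene end. The partner `[H]/N=[CH:7]/[O:1]N` is a small open chain. Its C7 carries one hydrogen, a double bond to a nitrogen that holds a hydrogen of its own, and a single bond to O1, and O1 in turn carries an amino group. Which atoms meet? C8 meets C7, and C5 meets O1. The new bond C8-C7 forms, the new bond C5-O1 forms, C7-O1 breaks, and C8-C5 drops to a single bond. What do the reacting atoms make up at the saddle point? There C8, C5, O1 and C7 form a ring of four atoms. And what is new in the product? C8 now has four carbon neighbours, its two methyl groups, C5 and C7; C7 bears C8 in place of O1, and the methylene carbon C5 bears O1. Electronic energies in the gas phase, barriers from the separated molecules; both levels on geometries from B3LYP-D3(BJ)/def2-SVP. The barrier of this step: 63.8 kcal/mol at B3LYP/def2-SVP; 57.5 kcal/mol at B3LYP-D3(BJ)/def2-SVP; the move, -6.3 kcal/mol. The class's own record, 179 steps computed alike: a median move of -6.4 kcal/mol, eight of ten from -8.1 kcal/mol to -5.2 kcal/mol: this step lies inside that span. The rule to carry over to a next step of this class computed alike: barrier at B3LYP/def2-SVP plus the class's median gives the barrier at B3LYP-D3(BJ)/def2-SVP, within 1.7 kcal/mol for eight of ten or more of the steps counted. Taken as it is, this step's barrier at B3LYP/def2-SVP misses the one at B3LYP-D3(BJ)/def2-SVP by 6.3 kcal/mol; once the median is added the distance is 0.1 kcal/mol (the sum: 57.4 kcal/mol): within the allowance. This step belongs to the 179 steps counted.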